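Bonds to make and break, read off `C[CH2:7][CH2:1][N:2]=C=N>>C[CH3:7].N=C=[N+:2]=[CH-:1]`: C7-H1 is the one to make, C1-H1 and C7-C1 the two to break. In this step a carbon-hydrogen bond forms, a carbon-carbon bond breaks, a carbon-hydrogen bond breaks and a carbon-nitrogen single bond becomes a double bond; the steps of its class, steps that start from one molecule, taken from two public data sets and computed anew, all share this pattern of bonds between the same elements. Of a structure only the changing bonds, and which of them have an atom in common, decide on membership; 10 non-hydrogen atoms is the largest member's size.

Note to self on the starting molecule: a propyl carbodiimide. A chain of three carbons runs from a terminal methyl group through C7 and C1 to N2, and N2 is double-bonded to a carbon that is double-bonded in turn to a nitrogen bearing one hydrogen. C7 is a methylene carbon between the methyl group and C1. C1 is a methylene carbon too, bearing H1 and one further hydrogen, with N2 as its other neighbour. N2 bears no hydrogen and no formal charge as drawn. At the saddle point C7, C1 and H1 make up a three-membered ring, with N2 outside it. C1-N2 rises to a double bond. One molecule goes in, two come out. One is ethane: C7 now bears three hydrogens, the former H1 among them. The other has C1 with one hydrogen and a formal negative charge, and N2, double-bonded on both sides, with a formal positive charge.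

In this class one molecule passes through the saddle point; its barriers here are measured from the minimum at the reactant end of the path, at B3LYP-D3(BJ)/def2-SVP, gas phase, on that level's own geometries and harmonic frequencies. The zero-point energy is the vibrational energy left at absolute zero; the saddle point's share less the starting point's is added to the electronic barrier. The electronic barrier of this step, 98.8 kcal/mol, becomes 94.7 kcal/mol with zero-point energy: the correction amounts to -4.1 kcal/mol. 89 of this class's steps give a median correction of -5.0 kcal/mol; their middle four fifths span -5.6 kcal/mol to -4.2 kcal/mol; the step told here lies over that range. The rule to carry over: electronic barrier less 5.0 kcal/mol gives the barrier with zero-point energy, within 0.8 kcal/mol for at least four in five counted steps. The rule's answer for this step is 93.8 kcal/mol, the calculated barrier 94.7 kcal/mol; they part by 0.9 kcal/mol: outside the margin.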